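The bonds to make and to break carry their atom labels in the drawn reaction, `COCc1cccc([C:1]#[N+:7][S-:9])c1.Cl[C:8]#[CH:5]>>COCc1cccc(-[c:1]2[n:7][s:9][c:8](Cl)[cH:5]2)c1`. As drawn, from left to right, this step is a 1,3-dipolar cycloaddition of a nitrile sulfide to an alkyne. Two bonds form, C1-C5 and S9-C8, and the drawing breaks none outright.

The molecule on the left is a benzene ring with two groups in a meta relation: a methoxymethyl group and the nitrile sulfide unit. In that unit, C1 is the carbon bonded to the benzene ring. It has a triple bond to N7, and N7 is bonded to S9. N7 carries the formal positive charge and S9 the formal negative charge. The partner is chloroacetylene, a two-carbon alkyne: C8 bears the chlorine and C5 bears one hydrogen.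

The new C1-C5 bond joins the aryl-bearing carbon to the hydrogen-bearing alkyne carbon. The new S9-C8 bond joins the sulfur to the chlorine-bearing carbon. C1-N7 and C5-C8, each drawn triple on the left, appear on the right as bonds of the new ring. The product is a chloroisothiazole with a five-membered ring, in which nitrogen and sulfur are neighbours, and it is drawn with no formal charges. Its aryl group sits on C1, its chlorine on C8, and its one ring hydrogen on C5.

Barriers are told in electronic energy, at B3LYP-D3(BJ)/def2-SVP; as its zero a barrier has the separated molecules; the geometries are those optimised in the gas phase, and a solvent model enters by single-point energies on them. For this step the calculation gives a barrier of 8.5 kcal/mol in the gas phase and of 10.6 kcal/mol in a conductor-like polarizable continuum model of acetonitrile, a shift of +2.1 kcal/mol with the change of medium. In the class as counted, 413 steps, the barrier shifts by a median of +2.5 kcal/mol, in eight of ten steps by +1.9 kcal/mol to +3.8 kcal/mol; this step belongs to those counted and lies within that span. If a further step of this class is in question, add 2.5 kcal/mol to its barrier in the gas phase to estimate the one in the conductor-like model of acetonitrile; the margin that goes with the estimate is 1.3 kcal/mol, the farthest that the span runs from its median; the margin tells how well the one medium's barrier can stand in for the other's, nothing on the continuum model's accuracy; more than half of the median shift is margin here (1.3 kcal/mol of 2.5 kcal/mol): the direction carries to a further step, the size much less so. With this step's own numbers the rule reads 8.5 kcal/mol plus 2.5 kcal/mol, or 11.0 kcal/mol; the barrier computed in the conductor-like model of acetonitrile is 10.6 kcal/mol; the gap, 0.4 kcal/mol, lies inside the margin; had nothing been added, 2.1 kcal/mol would lie between the two.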